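`Br[C:1]#[N+:5][O-:2].CC/[CH:9]=[CH:4]/[N+](=O)[O-]`

Let me run this one from the structures. The ring in which the bonds change has five atoms at the saddle point: C1, N5, O2, C9 and C4. Three of them come from `Br[C:1]#[N+:5][O-:2]`, where C1 carries the bromine and O2 carries the formal negative charge. Two come from `CC/[CH:9]=[CH:4]/[N+](=O)[O-]`, where C4 carries the nitro group and C9 carries the ethyl group.

I go round the ring bond by bond. C1-C4 forms. O2-C9 forms. That makes two new bonds, one at each end of the three-atom piece. C1-N5 is drawn triple at the start and double in the product. C4-C9 drops to a single bond. I write the product as `CC[C@@H:9]1[O:2][N:5]=[C:1](Br)[C@H:4]1[N+](=O)[O-]`. As drawn it holds a five-membered ring, with bromine still on C1 and the nitro group on the neighbouring C4.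

The step is clear to me. Now the energies. I fix the convention before anything else: unless something else is named, an energy here is an electronic energy at B3LYP-D3(BJ)/def2-SVP in the gas phase, and a barrier is counted from the separated molecules. The saddle point and the minima on both sides were optimised there. Every other level is a single point on those same structures.

How high is the climb at the geometry's own level? I find a barrier of 4.8 kcal/mol in electronic energy above the separated molecules at B3LYP-D3(BJ)/def2-SVP in the gas phase. And where does the product sit? The same calculation has a reaction energy in electronic energy between the separate, relaxed molecules of the two sides at B3LYP-D3(BJ)/def2-SVP in the gas phase that comes to -47.5 kcal/mol.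

Next I switch the dispersion term off. What does the plain variant give? The answer is a barrier of 12.0 kcal/mol in electronic energy above the separated molecules at B3LYP/def2-SVP//B3LYP-D3(BJ)/def2-SVP in the gas phase. For the term itself, at B3LYP-D3(BJ)/def2-SVP, in electronic energy, the D3(BJ) dispersion term lowers the barrier, counted from the separated molecules, by 7.1 kcal/mol. The product side then shows a reaction energy in electronic energy between the separate, relaxed molecules of the two sides at B3LYP/def2-SVP//B3LYP-D3(BJ)/def2-SVP in the gas phase that comes to -40.4 kcal/mol.

One level is left, with another name and another basis set. What does it say about the barrier? It yields a barrier of 8.0 kcal/mol in electronic energy above the separated molecules at M06-2X/6-31G(d)//B3LYP-D3(BJ)/def2-SVP in the gas phase. Against the geometry's own level, going from B3LYP-D3(BJ)/def2-SVP to M06-2X/6-31G(d)//B3LYP-D3(BJ)/def2-SVP, in electronic energy in the gas phase, raises the barrier, counted from the separated molecules, by 3.2 kcal/mol. And the product there? This last single point returns a reaction energy in electronic energy between the separate, relaxed molecules of the two sides at M06-2X/6-31G(d)//B3LYP-D3(BJ)/def2-SVP in the gas phase that comes to -57.9 kcal/mol.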